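`c1c[cH:3][c:4]2c(c1)c(OC1CCNCC1)[n:9][n:2]2-[c:6]1[c:1]([F:5])ccc[c:8]1[OH:7]`

A fluorine, a hydroxy group and the edge of a fused ring surround the bond N2-C6 in `c1c[cH:3][c:4]2c(c1)c(OC1CCNCC1)[n:9][n:2]2-[c:6]1[c:1]([F:5])ccc[c:8]1[OH:7]`. This bond joins the ring nitrogen N2 of an indazole to C6 of a benzene ring. The indazole consists of a benzene ring fused to a ring that holds the adjacent nitrogens N2 and N9. On the carbon bonded to N9, an ether oxygen leads to a piperidine ring, which stands at the far end of that substituent, away from the bond in question. No bond forms or breaks, and start and end share one drawing. The motion is a turn about N2-C6, which carries the substituted benzene ring past the edges of the indazole. What happens here is a turn about the bond between two aromatic rings, by way of the flat form. Of the four atoms beside the axis, C4 belongs to a fused ring, N9 is bare, C1 bears a fluorine and C8 bears a hydroxy group. The source of the structures and energies is the neural network potential OrbMol v2. The drawing leaves several matters open. Which atoms face each other when the two rings share a plane? How far from that plane do the rings stand at either end of the motion? Which contacts tighten at the top, and does the bond N2-C6 respond? What does the passage cost, and do start and end differ in energy? Two routes exist for this turn, each pairing the neighbours differently. In the flat form C4 lines up with C8, and N9 with C1. The passage with C4 facing C1 was not computed. The geometry can now be followed through the three points. The angle between the two ring planes goes from about 65° at the outset to 1° at the top and to about 65° at the finish. At the top the torsion angle C4-N2-C6-C1 comes to -179°. H3 sits on the ring carbon bonded to C4, and O7 is the oxygen of the hydroxy group on C8. At the top, where C4 meets C8, H3···O7 is down to 1.99 Å. Where N9 passes C1, the nearest approach is N9···F5 at 2.45 Å. The potential was built to copy ωB97M-V with def2-TZVPD. At the top N2-C6 comes to 1.43 Å; it is 1.40 Å at the outset and 1.40 Å at the finish. The angle N2-C6-C8 runs from 121° at the outset to 125° at the top and to 121° at the finish. The energies complete the account of this turn. Energies are gas-phase electronic energy, measured from the starting minimum. The passage requires a 15.4 kcal/mol barrier. One initial conformer lies behind the barrier. End minus start is 0.2 kcal/mol, too little to call one the lower.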